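What happens at the labelled atoms in the step `COC(=O)[CH-:3][S@@+:8](C)[CH2:9][C:6](OC)=[CH2:4]>>COC(=O)[C@@H:3]([CH2:4][C:6](OC)=[CH2:9])[S:8]C`, and how high is its barrier?

C4-C3 has to be made and C9-S8 has to be broken. The step drawn here, read from left to right, is a [2,3]-sigmatropic rearrangement of an allylic sulfonium or ammonium ylide. The reactant is one molecule with a positive and a negative formal charge on adjacent atoms. S8 bears the positive charge and three carbon substituents: a methyl group, C9 and C3. It is a stereocentre as drawn. C3 bears the negative charge, one hydrogen and a methyl ester group. C9 is a methylene carbon that links S8 to C6. C6 bears a methoxy group and is double-bonded to C4, a methylene end with two hydrogens. The reacting atoms form a chain that runs C3, S8, C9, C6, C4, and the new bond joins its two ends. Along that chain, C6-C9 rises to a double bond and C4-C6 drops to a single bond. Neither drawn structure holds a ring. The product carries no formal charges. Its new carbon-carbon bond makes C3 a stereocentre that bears hydrogen, the ester group, S8 and C4. S8 is now a neutral sulfur that bears the methyl group and C3, and C9 is now the methylene end of the double bond to C6.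

Electronic energies in the gas phase, barriers from the reactant at its lowest located minimum; both levels on geometries from B3LYP-D3(BJ)/def2-SVP. The barrier of this step: 9.8 kcal/mol at B3LYP-D3(BJ)/def2-SVP; 12.2 kcal/mol at B3LYP-D3(BJ)/def2-TZVP; the move, +2.4 kcal/mol. Eight of ten of the 31 steps of its class computed alike show a move between -0.1 kcal/mol and +2.3 kcal/mol, with a median of +1.7 kcal/mol: this step lies over the upper end of that span. For a next step of this class computed alike: add the class's median to the barrier at B3LYP-D3(BJ)/def2-SVP and allow for 1.8 kcal/mol: in eight of ten or more of these steps the sum lay that near the barrier at B3LYP-D3(BJ)/def2-TZVP. On this step itself 9.8 kcal/mol with the median added gives 11.5 kcal/mol, 0.7 kcal/mol from the 12.2 kcal/mol at B3LYP-D3(BJ)/def2-TZVP: within that allowance; that allowance is the span's longer side: a step can lie beyond the nearer end of the span and within the allowance; without the median added the miss is 2.4 kcal/mol; this step is one of the 31 steps counted.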